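`C/[CH:2]=[CH:7]/[CH:3]=[CH:1]/Cl.FC[CH:4]=[O:8]>>C[C@@H:2]1[CH:7]=[CH:3][C@H:1](Cl)[O:8][C@@H:4]1CF`

`CO/[CH:1]=[CH:3]/[CH:7]=[CH:2]/C.FC[CH:4]=[O:8]>>CO[C@@H:1]1[CH:3]=[CH:7][C@H:2](C)[C@H:4](CF)[O:8]1`

The pair shown is made of two reactions of a single class: each time, from left to right as drawn, a hetero-Diels-Alder reaction of a diene with a heterodienophile.

One group is swapped between the two structures: the chloro member has a chlorine atom on C1, and the methoxy member has a methoxy group there, joined to C1 through its oxygen. On the left-hand side of each reaction stand two separate molecules. One is an open chain of four carbons, C1, C3, C7 and C2, with double bonds C3-C1 and C2-C7 and a methyl group on C2. The other is an aldehyde, with its C4-O8 double bond and a fluoromethyl group on C4. The right-hand side of each reaction is a single molecule, a six-membered ring made of C1, C3, C7, C2, C4 and O8. Two bonds form: C2-C4 and C1-O8. C3-C1, C2-C7 and C4-O8 each drops to a single bond, and C7-C3 rises to a double bond. The changed group stands directly on an atom whose bonds change, on both sides: on the left-hand side C1 is the chain end with the C3-C1 double bond, and on the right-hand side C1 is the ring carbon that holds the new C1-O8 bond.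

Neither the kind of energy nor the medium changes: each number is an electronic reaction energy in the gas phase; the four numbers rest on the structures optimised at B3LYP-D3(BJ)/def2-SVP; for both members the reaction energy is taken between the separate, relaxed molecules of the two sides, right-hand side less left-hand side; lower means more negative or less positive, and a lower member is named only where the two differ by more than 1.0 kcal/mol.

For the reaction energy at B3LYP/def2-SVP the calculation returns -22.5 kcal/mol for the chloro member and -21.2 kcal/mol for the methoxy member: the chloro member is lower in reaction energy by 1.3 kcal/mol.

The reaction energies at B3LYP-D3(BJ)/def2-SVP are -31.4 kcal/mol (the chloro member) and -29.5 kcal/mol (the methoxy member); the chloro member's reaction energy is the lower of the two, by 1.9 kcal/mol.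

The difference, the methoxy member's reaction energy less the chloro member's, is itself a reaction energy: that of a formal exchange, the methoxy member's reaction run forwards and the chloro member's run backwards.

The shifts from B3LYP/def2-SVP to B3LYP-D3(BJ)/def2-SVP are -8.9 kcal/mol (the chloro member) and -8.3 kcal/mol (the methoxy member); that takes the difference from +1.3 kcal/mol to +1.9 kcal/mol: a change of 0.6 kcal/mol.

Within the class (1,499 counted pairs from 1,358 reactions), a pair's difference changes by a median of 0.4 kcal/mol, against 6.8 kcal/mol for a reaction energy alone, both as sizes; in eight pairs out of ten the change is 1.3 kcal/mol or less; of 1,148 pairs with a lower member at B3LYP/def2-SVP, that member is still the lower at B3LYP-D3(BJ)/def2-SVP in 1,013, the other one in 6, and the call is too close in 129; this pair was itself counted for the class.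

If a further pair from the class is to be judged, take the difference as it stands at B3LYP/def2-SVP and use that value at B3LYP-D3(BJ)/def2-SVP: eight pairs out of ten stay within 1.3 kcal/mol; in 1,013 of the 1,148 ranked pairs the lower member stays the same; for a single reaction energy the median shift is 6.8 kcal/mol: at least twice a difference's 0.4 kcal/mol; the 1.3 kcal/mol reflects how the differences scatter, not how accurate either level is.

Held against that rule, this pair's difference changes by 0.6 kcal/mol, within the rule's 1.3 kcal/mol; the ranking is the same both times: the chloro member lies lower at B3LYP/def2-SVP and at B3LYP-D3(BJ)/def2-SVP.

How often such an estimate holds was counted on some computed cases of the class; for further cases it may hold less often.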